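Notes to self on the propane insertion step. What the forecaster could see: the two drawn reactants, the drawn product, which bonds change, and which method and medium were asked about. What stayed hidden from it: every energy, every length, every bond order. Here is the labelled reaction: `C[CH2:3][CH3:6].[H]/N=c1\[n:4][cH:7]1>>[H]/N=C1\[N:4]([CH:3](C)[CH3:6])[CH2:7]1`. To fix the names, partner A is `C[CH2:3][CH3:6]`, which bears H3, C3, H6 and C6, and partner B is `[H]/N=c1/[cH:7][n:4]1`, which bears N4 and C7.

Reading the drawing only. H3 leaves C3, meaning C3-H3 breaks, and H3 lands on the neighbouring carbon, where C6-H3 forms. C6 passes on its own hydrogen, meaning C6-H6 breaks, and C7-H6 forms on the three-membered ring. C3-N4 forms as well, which puts the isopropyl group on the ring nitrogen. The reacting atoms make a ring of six at the saddle point.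

Now the forecast. The forecaster reasoned that a relay of two hydrogens through an alkane should be costly. It thought the hydrogens in flight would be forced into poor positions around the small ring. It reasoned that neither molecule would offer polar help for the transfers. The forecaster thought the lone pair on the ring nitrogen and the exocyclic imine group could take some of the cost away. A high barrier was expected all the same. The forecaster judged the step to be strongly energy-releasing, and it thought that this would pull the geometry toward the reactant side. It argued that two hydrogen shifts at once would still demand hydrogens roughly midway between their carbons. On position its guess was therefore central. For C3-N4 it expected a long contact, and for C6-H6 it expected a stretch past the normal length.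

Over to the computed side, geometry to start with. The new carbon-nitrogen contact shows up in the optimised saddle point as C3-N4 measuring 2.44 Å at the transition state. The forecast of 2.15 Å for C3-N4 was 0.29 Å too short. The hydrogen handed to the ring starts with C6-H6 measuring 1.10 Å at the reactant end of the path, and the saddle point has C6-H6 measuring 1.83 Å at the transition state. On that stretch, the forecast of 1.35 Å for C6-H6 was 0.48 Å too short. The receiving side of the same hydrogen is C7-H6 measuring 1.15 Å. For the other hydrogen the structure has C3-H3 measuring 1.25 Å and C6-H3 measuring 1.43 Å.

How far has each bond come? A note on definitions: the bond orders are of Wiberg's kind, in the IAO basis and the charges are IAO charges, at B3LYP-D3(BJ)/def2-SVP. For the H6 hand-over, C6-H6 has made 86% of its change in bond order at the transition state, and C7-H6 has made 85% of its change in bond order. For the H3 shift, C3-H3 has made 44% of its change in bond order, and C6-H3 has made 38% of its change in bond order. For the bond to nitrogen, C3-N4 has made 21% of its change in bond order. Over the whole set, the several forming and breaking bonds have made 55% of their change in bond order on average. As for where the saddle point sits, the blind forecast that the transition state would be central holds: the saddle point is central.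

Energies come at the end of these notes. Convention: energies are given in electronic energy at ωB97M-V/def2-TZVP//B3LYP-D3(BJ)/def2-SVP in the gas phase, unless something else is named, and a barrier is counted from the complex of the two partners. The two ends of the path are separated by a reaction energy of -23.4 kcal/mol in electronic energy between the minima at the two ends of the path at ωB97M-V/def2-TZVP//B3LYP-D3(BJ)/def2-SVP in the gas phase. A cross-check with another functional yields a 74.5 kcal/mol barrier in electronic energy above the complex of the two partners at M06-2X/def2-TZVP//B3LYP-D3(BJ)/def2-SVP in the gas phase. The number to remember is a 75.2 kcal/mol barrier in electronic energy above the complex of the two partners at ωB97M-V/def2-TZVP//B3LYP-D3(BJ)/def2-SVP in the gas phase. The blind forecast of 65.0 kcal/mol for the barrier in electronic energy above the complex of the two partners at ωB97M-V/def2-TZVP//B3LYP-D3(BJ)/def2-SVP in the gas phase was 10.2 kcal/mol too low.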